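What sits at the reacting atoms of `N#CC1C[O:5][CH2:3]1`? You have a four-membered ring of three carbons and one oxygen. The reacting carbon, C3, is a ring methylene that carries H3a and H3b. On one side C3 is bonded to the ring oxygen O5, and on the other to the ring carbon that bears the cyano group. That carbon holds a single hydrogen, and a second ring methylene links it to O5. The step as drawn is `N#CC1C[O:5][CH2:3]1>>[H][H].N#C[C@H]1C[O+:5]=[C-:3]1`. A class here gathers steps in which the same bonds change; in this step a hydrogen-hydrogen bond forms, two carbon-hydrogen bonds break and a carbon-oxygen single bond becomes a double bond; its fellow members are steps that start from one molecule, from two public data sets, recomputed here. Of a structure only the changing bonds, and which of them have an atom in common, decide on membership; 8 non-hydrogen atoms is the largest member's size.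

Now take the step apart for yourself. How many molecules come out of the one you started with? Two: `[H][H]` and `N#C[C@@H]1[C-:3]=[O+:5]C1`. Which carbon supplies the hydrogens? C3 supplies both of them: C3-H3a breaks, C3-H3b breaks, and H3a-H3b forms. What happens at the oxygen? O5-C3 rises to a double bond. And what does the new structure bear at its reacting atoms? C3 has no hydrogen left and carries a formal negative charge, while O5 carries a formal positive charge. What ring belongs to the saddle point? There, three of the four named atoms, C3, H3a and H3b, form a ring, and O5 lies outside it.

Both barriers count from the minimum at the reactant end of the path, at B3LYP-D3(BJ)/def2-SVP, with geometries and harmonic frequencies of that level, as an ideal gas at 298.15 K and 1 atm; in this class one molecule passes through the saddle point. To the electronic barrier are added the changes in zero-point energy and thermal enthalpy and the entropy term, which is minus the temperature times the change in entropy. In electronic energy the barrier is 88.8 kcal/mol, in free energy 82.7 kcal/mol: this step's correction comes to -6.1 kcal/mol. Four in five of 64 counted steps of the class show a correction from -7.2 kcal/mol to -6.1 kcal/mol, median -6.5 kcal/mol; this step's correction lies at the upper end of that range. Taking 6.5 kcal/mol off the electronic barrier of each of these steps gave the one in free energy to within 0.7 kcal/mol in at least four cases in five: the margin to keep. Here: 82.3 kcal/mol with the median correction, 82.7 kcal/mol by the calculation: 0.4 kcal/mol apart, inside the margin.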